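Two bonds have to be made in `c1ccc([C:1]#[N+:8][CH2-:2])cc1.CS[C:4]#[CH:5]>>CS[C:4]1=[CH:5][C:1](c2ccccc2)=[N:8][CH2:2]1`: C1-C5 and C2-C4. No bond is drawn as breaking. The step drawn here, read from left to right, is a 1,3-dipolar cycloaddition of a nitrile ylide to an alkyne. Look at the left side. C1 carries the phenyl ring, N8 stands between C1 and C2, and the formal charges sit on N8 and C2. In the other molecule, C4 carries the sulfur and C5 carries the hydrogen. What do the new bonds do? They join the phenyl-bearing carbon to the hydrogen-bearing end of the alkyne, and the methylene end to the sulfur-bearing end. C5-C4 and C1-N8 are each drawn triple on the left and double on the right. The product has a ring of five atoms: C1, C5, C4, C2 and N8. It is drawn with no formal charges.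

Where do the structures come from? The saddle point and the minima on both sides were optimised at B3LYP-D3(BJ)/def2-SVP, and each of the other levels you meet today is a single point on those geometries. That leaves two open questions. How high is the barrier at each level? And how far does each number lie from the one at the geometry's own level?

One convention comes before any number: unless something else is named, barriers are counted from the separated molecules and given in electronic energy, in the gas phase, at B3LYP-D3(BJ)/def2-SVP. The geometry's own level gives a 2.0 kcal/mol barrier at B3LYP-D3(BJ)/def2-SVP in the gas phase, in electronic energy, above the separated molecules. Change the basis set, and the calculation arrives at a 3.4 kcal/mol barrier at B3LYP-D3(BJ)/def2-TZVP//B3LYP-D3(BJ)/def2-SVP in the gas phase, in electronic energy, above the separated molecules. The next level has a 6.6 kcal/mol barrier at B3LYP/6-31G(d)//B3LYP-D3(BJ)/def2-SVP in the gas phase, in electronic energy, above the separated molecules. Now turn to a different pair of names. The first of them gives a 5.3 kcal/mol barrier at ωB97M-V/def2-TZVP//B3LYP-D3(BJ)/def2-SVP in the gas phase, in electronic energy, above the separated molecules. Its partner comes to a 6.1 kcal/mol barrier at ωB97X-D/6-311+G(d,p)//B3LYP-D3(BJ)/def2-SVP in the gas phase, in electronic energy, above the separated molecules.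

Now the reaction energies, in the same order. You begin with a -97.3 kcal/mol reaction energy at B3LYP-D3(BJ)/def2-SVP in the gas phase, in electronic energy, between the separate, relaxed molecules of the two sides. Beside it stands a -91.3 kcal/mol reaction energy at B3LYP-D3(BJ)/def2-TZVP//B3LYP-D3(BJ)/def2-SVP in the gas phase, in electronic energy, between the separate, relaxed molecules of the two sides. The next entry is a -93.7 kcal/mol reaction energy at B3LYP/6-31G(d)//B3LYP-D3(BJ)/def2-SVP in the gas phase, in electronic energy, between the separate, relaxed molecules of the two sides. For the last pair, the calculation has a -99.6 kcal/mol reaction energy at ωB97M-V/def2-TZVP//B3LYP-D3(BJ)/def2-SVP in the gas phase, in electronic energy, between the separate, relaxed molecules of the two sides. With it goes a -100.7 kcal/mol reaction energy at ωB97X-D/6-311+G(d,p)//B3LYP-D3(BJ)/def2-SVP in the gas phase, in electronic energy, between the separate, relaxed molecules of the two sides.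

Back to the barrier, and to the second question. Set each level against the geometry's own, and keep the order you have used so far. In electronic energy in the gas phase, the change from B3LYP-D3(BJ)/def2-SVP to B3LYP-D3(BJ)/def2-TZVP//B3LYP-D3(BJ)/def2-SVP raises the barrier, counted from the separated molecules, by 1.4 kcal/mol. And the next level? In electronic energy in the gas phase, the change from B3LYP-D3(BJ)/def2-SVP to B3LYP/6-31G(d)//B3LYP-D3(BJ)/def2-SVP raises the barrier, counted from the separated molecules, by 4.6 kcal/mol. What about the remaining pair? In electronic energy in the gas phase, the change from B3LYP-D3(BJ)/def2-SVP to ωB97M-V/def2-TZVP//B3LYP-D3(BJ)/def2-SVP raises the barrier, counted from the separated molecules, by 3.3 kcal/mol. And for its partner, in electronic energy in the gas phase, the change from B3LYP-D3(BJ)/def2-SVP to ωB97X-D/6-311+G(d,p)//B3LYP-D3(BJ)/def2-SVP raises the barrier, counted from the separated molecules, by 4.1 kcal/mol.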